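Let us begin with what stands on the board. The first molecule is `CO/[CH:9]=[CH:5]/[CH:7]=[CH2:6]`: a chain of four carbons, C9, C5, C7 and C6, with double bonds at C5-C9 and C6-C7, a methoxy group on C9 and a methylene end at C6. The second is `O=C[C:2](Cl)=[CH2:4]`: C2 carries both the chlorine and the formyl group, and C4, the other carbon of its double bond, is a methylene end. So we have the oxygen on one end of the diene, and both groups of the dienophile on one carbon.

Two bonds must form, and there are two ways to pair the ends. We draw the ortho pairing first: `CO/[CH:9]=[CH:5]/[CH:7]=[CH2:6].O=C[C:2](Cl)=[CH2:4]>>CO[C@@H:9]1[CH:5]=[CH:7][CH2:6][CH2:4][C@:2]1(Cl)C=O`. Here C6-C4 forms and C9-C2 forms, and C2 ends up bonded to the methoxy-bearing C9 in a ring of six atoms. In the meta pairing C6-C2 forms and C9-C4 forms, and C4 stands between C9 and C2. Either way C7-C5 rises to a double bond. C6-C7 drops to a single bond, C5-C9 drops to a single bond, and C4-C2 drops to a single bond. Each pairing comes in two shapes, endo and exo, named by the formyl group: in endo it points towards the diene's two inner carbons, in exo away from them. That gives us four products: `CO[C@@H]1C=CCC[C@]1(Cl)C=O` for endo ortho, `CO[C@@H]1C=CC[C@](Cl)(C=O)C1` for endo meta, `CO[C@@H]1C=CC[C@@](Cl)(C=O)C1` for exo meta and `CO[C@H]1C=CCC[C@]1(Cl)C=O` for exo ortho.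

What would we expect from the structures alone? The forecaster reasoned that the methoxy group would push electron density through the diene onto C6. It reasoned that the formyl and chloro groups would leave C4 as the most electrophilic site. The forecaster expected that the best orbital match would join C6 to C4 and C9 to C2. Both meta paths should then sit above both ortho paths, with the wrong termini paired. Within each pair the endo path should lie below the exo path, through overlap of the formyl group with C5 and C7.

Here the level is ωB97M-V/def2-TZVP//B3LYP-D3(BJ)/def2-SVP in the gas phase, energies are told in electronic energy and a barrier is measured from the separated molecules, save where something else is named. The blind forecast that the barriers would rise in the order the endo ortho path, the exo ortho path, the endo meta path and the exo meta path holds as far as the calculation tells them apart: in rising order of the barrier in electronic energy above the separated molecules at ωB97M-V/def2-TZVP//B3LYP-D3(BJ)/def2-SVP in the gas phase: the endo ortho path, 12.7 kcal/mol; the exo ortho path, 14.0 kcal/mol; the endo meta path, 17.5 kcal/mol, and the exo meta path, 18.3 kcal/mol, about the same.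

Now we walk each path to its transition state. For what comes next, the bond orders are of Wiberg's kind, in the IAO basis, at B3LYP-D3(BJ)/def2-SVP. The optimised structure on the endo ortho path has lengths of 2.01 Å for C6-C4 and 2.81 Å for C9-C2 at the transition state of the endo ortho path. In bond order, C6-C4 has covered 48% of the way to its product bond order, and C9-C2 has covered 12% of the way to its product bond order. The exo ortho path shows lengths of 2.00 Å for C6-C4 and 2.81 Å for C9-C2 at the transition state of the exo ortho path. There, C6-C4 has covered 49% of the way to its product bond order, and C9-C2 has covered 13% of the way to its product bond order.

The meta pairing joins the ends the other way. The endo meta path has lengths of 2.36 Å for C6-C2 and 2.07 Å for C9-C4 at the transition state of the endo meta path. Its bond orders say that C6-C2 has covered 29% of the way to its product bond order, and C9-C4 has covered 47% of the way to its product bond order. The exo meta path comes with lengths of 2.34 Å for C6-C2 and 2.08 Å for C9-C4 at the transition state of the exo meta path. Here C6-C2 has covered 30% of the way to its product bond order, and C9-C4 has covered 45% of the way to its product bond order.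

Which of the two new bonds stands further along in each case? C6-C4 is further along than C9-C2 at the transition state of the endo ortho path, and C6-C4 is further along than C9-C2 at the transition state of the exo ortho path. On the meta side, at the transition state of the endo meta path, C9-C4 is further along than C6-C2, and C9-C4 is further along than C6-C2 at the transition state of the exo meta path. As for the place on the path, the transition state is early in all four paths.

Let us set the two ortho paths side by side, as they form the same bonds and differ in shape alone. The endo ortho path is favoured over the exo ortho path, of the paths computed. In numbers, the barrier in electronic energy above the separated molecules at ωB97M-V/def2-TZVP//B3LYP-D3(BJ)/def2-SVP in the gas phase of the endo ortho path lies 1.3 kcal/mol below that of the exo ortho path. Across the pairing, the barrier in electronic energy above the separated molecules at ωB97M-V/def2-TZVP//B3LYP-D3(BJ)/def2-SVP in the gas phase of the endo ortho path lies 4.8 kcal/mol below that of the endo meta path. With the exo meta path, the barrier in electronic energy above the separated molecules at ωB97M-V/def2-TZVP//B3LYP-D3(BJ)/def2-SVP in the gas phase of the endo ortho path lies 5.6 kcal/mol below that of the exo meta path. Over all four paths the calculation gives a range of 5.6 kcal/mol between the lowest and the highest value of the barrier in electronic energy above the separated molecules at ωB97M-V/def2-TZVP//B3LYP-D3(BJ)/def2-SVP in the gas phase in the series.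

That leaves the products, set against the starting molecules. In rising order of the reaction energy in electronic energy between the separate, relaxed molecules of the two sides at ωB97M-V/def2-TZVP//B3LYP-D3(BJ)/def2-SVP in the gas phase: the endo ortho path, -43.4 kcal/mol, and the exo meta path, -43.2 kcal/mol, and the endo meta path, -43.0 kcal/mol, about the same; the exo ortho path, -41.5 kcal/mol.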